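`C/[CH:1]=[CH:3]/[CH:2]=[CH2:7].CO/[CH:4]=[CH:5]/C=O`

I start with the drawing. A methyl group sits on C1, at one end of the chain C1, C3, C2, C7. C7 is a bare methylene end. On the other molecule a methoxy group sits on C4 and a formyl group sits on C5. Here is the step: `C/[CH:1]=[CH:3]/[CH:2]=[CH2:7].CO/[CH:4]=[CH:5]/C=O>>CO[C@@H:4]1[C@@H:1](C)[CH:3]=[CH:2][CH2:7][C@H:5]1C=O`. The new bonds are C7-C5 and C1-C4, so a six-membered carbon ring closes. C2-C3 gains double-bond character. C3-C1, C7-C2 and C5-C4 each drop to a single bond. The step drawn here, read from left to right, is a Diels-Alder reaction.

What should the height of the barrier be? The forecaster reasoned that the methyl group would raise the highest occupied orbital of its partner and the formyl group would lower the lowest unoccupied orbital of the other. The forecaster expected the methoxy group to cancel part of that activation. It judged the molecule with C4 and C5 to be only moderately activated. The forecaster expected the methyl and methoxy groups at the new C1-C4 bond to raise the barrier somewhat. It reasoned that trading three pi bonds for two sigma bonds and one pi bond should be strongly exothermic. It expected lost conjugation in both partners and the new ring to reduce that somewhat.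

Now I need an energy. Energies are given in electronic energy at ωB97M-V/def2-TZVP//B3LYP-D3(BJ)/def2-SVP in the gas phase and a barrier is counted from the separated molecules, unless something else is named. The calculation gives the endo saddle point, with the formyl group s-cis to the reacting C5-C4 double bond, a barrier of 24.8 kcal/mol in electronic energy above the separated molecules at ωB97M-V/def2-TZVP//B3LYP-D3(BJ)/def2-SVP in the gas phase. On its height: the blind forecast of 19.5 kcal/mol for the barrier in electronic energy above the separated molecules at ωB97M-V/def2-TZVP//B3LYP-D3(BJ)/def2-SVP in the gas phase proved 5.3 kcal/mol too low.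

I move away from the bare electronic energy one term at a time. Zero-point energy comes in here, and I find a barrier of 26.6 kcal/mol in electronic energy with zero-point energy above the separated molecules at ωB97M-V/def2-TZVP//B3LYP-D3(BJ)/def2-SVP in the gas phase. Next I take a barrier of 25.6 kcal/mol in enthalpy above the separated molecules at ωB97M-V/def2-TZVP//B3LYP-D3(BJ)/def2-SVP in the gas phase. Then comes free energy, with the harmonic treatment, and I note a barrier of 40.3 kcal/mol in free energy (harmonic, 1 atm) above the separated molecules at ωB97M-V/def2-TZVP//B3LYP-D3(BJ)/def2-SVP in the gas phase. Treating the low modes after Grimme yields a barrier of 40.7 kcal/mol in free energy (low modes after Grimme, 1 atm) above the separated molecules at ωB97M-V/def2-TZVP//B3LYP-D3(BJ)/def2-SVP in the gas phase. The standard state of a free energy for dissolved molecules is a fixed molar concentration of each species, not a fixed pressure. Switching to it, the harmonic treatment yields a barrier of 38.4 kcal/mol in free energy (harmonic, 1 M) above the separated molecules at ωB97M-V/def2-TZVP//B3LYP-D3(BJ)/def2-SVP in the gas phase. With the Grimme treatment I reach a barrier of 38.8 kcal/mol in free energy (low modes after Grimme, 1 M) above the separated molecules at ωB97M-V/def2-TZVP//B3LYP-D3(BJ)/def2-SVP in the gas phase.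

Now I keep the geometries and change the method. One set of structures, the saddle point and the minima on both sides as optimised at B3LYP-D3(BJ)/def2-SVP, gives a barrier in electronic energy above the separated molecules in the gas phase of 18.3 kcal/mol at B3LYP-D3(BJ)/def2-SVP, 24.0 kcal/mol at M06-2X/def2-TZVP, 24.9 kcal/mol at ωB97X-D/6-311+G(d,p), 21.6 kcal/mol at ωB97X-D/def2-SVP and 24.8 kcal/mol at ωB97M-V/def2-TZVP. I take the shifts one by one. Set against B3LYP-D3(BJ)/def2-SVP, M06-2X/def2-TZVP//B3LYP-D3(BJ)/def2-SVP raises the barrier, counted from the separated molecules, by 5.7 kcal/mol; both barriers are in electronic energy in the gas phase. Set against B3LYP-D3(BJ)/def2-SVP, ωB97X-D/def2-SVP//B3LYP-D3(BJ)/def2-SVP raises the barrier, counted from the separated molecules, by 3.3 kcal/mol; both barriers are in electronic energy in the gas phase. Set against B3LYP-D3(BJ)/def2-SVP, ωB97X-D/6-311+G(d,p)//B3LYP-D3(BJ)/def2-SVP raises the barrier, counted from the separated molecules, by 6.6 kcal/mol; both barriers are in electronic energy in the gas phase.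

Last, I look at where the step leads. I note a reaction energy of -35.9 kcal/mol in electronic energy between the separate, relaxed molecules of the two sides at ωB97M-V/def2-TZVP//B3LYP-D3(BJ)/def2-SVP in the gas phase. The blind forecast of -38.0 kcal/mol for the reaction energy in electronic energy between the separate, relaxed molecules of the two sides at ωB97M-V/def2-TZVP//B3LYP-D3(BJ)/def2-SVP in the gas phase proved 2.1 kcal/mol too low. I also note a reaction energy of -24.1 kcal/mol in electronic energy between the minima at the two ends of the path at B3LYP-D3(BJ)/def2-SVP in the gas phase. I close on a reaction energy of -29.0 kcal/mol in electronic energy between the minima at the two ends of the path at ωB97M-V/def2-TZVP//B3LYP-D3(BJ)/def2-SVP in the gas phase.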